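Which bonds change in `FC(F)(F)[C:4]#[N+:9][S-:2].C1C[C:6](=[O:3])C1>>FC(F)(F)[C:4]1=[N:9][S:2][C:6]2(CCC2)[O:3]1`, and how high is the barrier of this step?

As drawn, from left to right, this step is a 1,3-dipolar cycloaddition of a nitrile sulfide to a carbonyl group.

C4 of the nitrile sulfide carries a trifluoromethyl group and is joined to N9 by a triple bond as drawn. N9 stands between C4 and S2 and bears the formal positive charge. S2 is bonded to N9 alone and bears the formal negative charge. The chain C4, N9, S2 is the dipole, with C4 and S2 as its two ends. The other molecule is cyclobutanone. Its carbonyl carbon C6 belongs to a four-membered ring of carbon atoms and is flanked by two methylene groups; a third methylene group completes the ring. O3 is bonded to C6 alone, through a double bond. Neither C4 nor C6 carries a hydrogen.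

Two bonds form in this step. C4-O3 joins the carbon end of the dipole to the carbonyl oxygen, and S2-C6 joins the sulfur end to the carbonyl carbon. Two other bonds change their order as drawn: C4-N9 goes from a triple to a double bond, and O3-C6 drops to a single bond. No bond breaks as drawn.

The product holds a new five-membered ring made up of C4, N9, S2, C6 and O3, and it carries no formal charges. C4 keeps its trifluoromethyl group and now bears O3. C6 now bears S2 and is the spiro atom shared by the new ring and the intact four-membered ring.

The geometries come from B3LYP-D3(BJ)/def2-SVP; the barriers, electronic energies in the gas phase, count from the separated molecules. -1.6 kcal/mol: by so much this step's barrier moves from M06-2X/def2-TZVP, 8.2 kcal/mol, to ωB97M-V/def2-TZVP, 6.6 kcal/mol. Its class, 35 steps computed alike, has a median of -1.9 kcal/mol for that change, with eight of ten from -2.6 kcal/mol to -1.4 kcal/mol: this step lies inside that span. What to allow for on a next step of this class computed alike: 0.7 kcal/mol around the barrier at M06-2X/def2-TZVP with the class's median added, as in eight of ten or more of these steps. For this step too the sum came within the allowance: 6.3 kcal/mol, 0.3 kcal/mol from its barrier at ωB97M-V/def2-TZVP; without the median added the miss is 1.6 kcal/mol; this step is itself among the 35 steps counted.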